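Which number should I call the barrier of this step, when one saddle point can be quoted in several ways?

Let us begin with the molecule and leave the energies aside for a moment. Here is the step: `CC(C)[C@:4]1(C(F)(F)F)[CH2:9][C:8](=O)[O:1]1>>CC(C)[C:4](C(F)(F)F)=[CH2:9].O=[C:8]=[O:1]`. The lactone on the left has a four-membered ring. C4 bears an isopropyl group and a trifluoromethyl group, and it is bonded to the ring oxygen O1 and to the methylene carbon C9. C8, the carbonyl carbon, sits between C9 and O1. The step drawn here, read from left to right, is a loss of carbon dioxide from a beta-lactone ([2+2] cycloreversion to an alkene). Comparing the two sides, C9-C8 breaks and C4-O1 breaks, while C9-C4 rises to a double bond and O1-C8 rises to a double bond.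

Now your question divides into smaller ones. How high is the barrier? How far does the figure move from one kind of energy to the next? And what happens when the same geometries are evaluated at other levels of theory?

We need a convention before any figure: the level is ωB97M-V/def2-TZVP//B3LYP-D3(BJ)/def2-SVP in the gas phase and the energies are given in electronic energy, unless something else is named; a barrier is counted from the reactant at its lowest located minimum. In the calculation, the step has a barrier of 44.4 kcal/mol in electronic energy above the reactant at its lowest located minimum at ωB97M-V/def2-TZVP//B3LYP-D3(BJ)/def2-SVP in the gas phase.

That is our starting point, and we can now go through the kinds of energy in turn. Zero-point energy is the first to place. The step now carries a barrier of 42.0 kcal/mol in electronic energy with zero-point energy above the reactant at its lowest located minimum at ωB97M-V/def2-TZVP//B3LYP-D3(BJ)/def2-SVP in the gas phase. Next the calculation arrives at a barrier of 42.4 kcal/mol in enthalpy above the reactant at its lowest located minimum at ωB97M-V/def2-TZVP//B3LYP-D3(BJ)/def2-SVP in the gas phase.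

The free energy of activation is the difference in Gibbs energy between the transition state and the reactant, which is the enthalpy of activation minus the temperature times the entropy of activation. Take the harmonic treatment of the vibrations to begin with. It yields a barrier of 41.4 kcal/mol in free energy (harmonic, 1 atm) above the reactant at its lowest located minimum at ωB97M-V/def2-TZVP//B3LYP-D3(BJ)/def2-SVP in the gas phase. The low modes can also be handled separately. That treatment brings a barrier of 41.5 kcal/mol in free energy (low modes after Grimme, 1 atm) above the reactant at its lowest located minimum at ωB97M-V/def2-TZVP//B3LYP-D3(BJ)/def2-SVP in the gas phase. The last choice of this kind is the standard state. Next come a barrier of 41.4 kcal/mol in free energy (harmonic, 1 M) above the reactant at its lowest located minimum at ωB97M-V/def2-TZVP//B3LYP-D3(BJ)/def2-SVP in the gas phase and a barrier of 41.5 kcal/mol in free energy (low modes after Grimme, 1 M) above the reactant at its lowest located minimum at ωB97M-V/def2-TZVP//B3LYP-D3(BJ)/def2-SVP in the gas phase.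

Now keep the structures as they are and change only the method behind the energy. With the saddle point and the minima on both sides kept as optimised at B3LYP-D3(BJ)/def2-SVP, the barrier in electronic energy above the reactant at its lowest located minimum in the gas phase comes to 39.1 kcal/mol at B3LYP-D3(BJ)/def2-SVP, 38.8 kcal/mol at B3LYP/6-31G(d), 45.3 kcal/mol at M06-2X/def2-TZVP, 43.8 kcal/mol at ωB97X-D/def2-TZVP and 44.4 kcal/mol at ωB97M-V/def2-TZVP. Each of these can be compared with the method that produced the geometries. Taking them one at a time, set against B3LYP-D3(BJ)/def2-SVP, B3LYP/6-31G(d)//B3LYP-D3(BJ)/def2-SVP moves the barrier, counted from the reactant at its lowest located minimum, by 0.2 kcal/mol, which counts as about the same, both in electronic energy in the gas phase. Next, set against B3LYP-D3(BJ)/def2-SVP, M06-2X/def2-TZVP//B3LYP-D3(BJ)/def2-SVP raises the barrier, counted from the reactant at its lowest located minimum, by 6.3 kcal/mol, both in electronic energy in the gas phase. Finally, set against B3LYP-D3(BJ)/def2-SVP, ωB97X-D/def2-TZVP//B3LYP-D3(BJ)/def2-SVP raises the barrier, counted from the reactant at its lowest located minimum, by 4.7 kcal/mol, both in electronic energy in the gas phase.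

Where does the step lead? The path ends in the alkene `C=C(C(C)C)C(F)(F)F` and carbon dioxide `O=C=O`. For this step the calculation reaches a -11.3 kcal/mol reaction energy in electronic energy between the minima at the two ends of the path at ωB97M-V/def2-TZVP//B3LYP-D3(BJ)/def2-SVP in the gas phase. Beside it stands a -13.5 kcal/mol reaction energy in electronic energy between the minima at the two ends of the path at B3LYP-D3(BJ)/def2-SVP in the gas phase.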